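Bonds to make and bonds to take down, labelled in `C[CH:8]=[C:4]=O.CC(C)[C:3](C)=[C:1]=O>>CC(C)[C@:3]1(C)[C:4](=O)[C@@H:8](C)[C:1]1=O`: C8-C1 and C4-C3 are the new ones, and C8-C4 and C3-C1 are the carbon-carbon double bonds of the two ketenes. The step drawn here, read from left to right, is a [2+2] cycloaddition of two ketenes to a cyclobutane-1,3-dione.

One partner is `C[CH:8]=[C:4]=O`. C8 is its end carbon, carrying a methyl group and one hydrogen, and it is double-bonded to C4. C4 carries nothing beyond C8 and an oxygen, and that oxygen is double-bonded to it. The other partner is `CC(C)[C:3](C)=[C:1]=O`. Its end carbon C3 carries a methyl group and an isopropyl group, with no hydrogen, and it is double-bonded to C1. C1 in turn has just C3 and a doubly bonded oxygen. Each ketene brings one substituted end carbon and one central carbon holding an oxygen.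

The pairing is crosswise: C8 bonds to C1 and C3 bonds to C4, the end carbon of one molecule onto the central carbon of the other. C8-C4 drops to a single bond. C3-C1 drops to a single bond. Both carbon-oxygen double bonds stay as drawn, and no hydrogen moves.

The product `CC(C)[C@:3]1(C)[C:4](=O)[C@@H:8](C)[C:1]1=O` has a new four-membered all-carbon ring, running C3, C4, C8, C1. C4 and C1 are ring ketone carbons facing each other across it. C3 now bears its methyl and isopropyl groups plus two ring bonds, C8 its methyl group and hydrogen plus two ring bonds, and both are drawn with a defined configuration.

Geometries from B3LYP-D3(BJ)/def2-SVP; on them electronic energies in the gas phase, barriers from the separated molecules. +4.4 kcal/mol: by so much this step's barrier moves from B3LYP-D3(BJ)/def2-SVP, 17.6 kcal/mol, to ωB97M-V/def2-TZVP, 22.0 kcal/mol. Eight of ten of the 99 steps of its class computed alike show a move between +3.6 kcal/mol and +5.9 kcal/mol, with a median of +4.6 kcal/mol: this step lies inside that span. In eight of ten or more of these steps the class's median, added to the barrier at B3LYP-D3(BJ)/def2-SVP, gave the barrier at ωB97M-V/def2-TZVP to within 1.3 kcal/mol: on a next step of the class computed alike allow for that much. This step's own sum, 22.2 kcal/mol, misses its barrier at ωB97M-V/def2-TZVP by 0.2 kcal/mol: within the allowance; with nothing added the two barriers lie 4.4 kcal/mol apart; this step is itself among the 99 steps counted.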